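`C[N:9]([C:5](C(F)(F)F)=[O:7])[Si:1](C)(C)C`

Look first at what is on the nitrogen. N9 carries a methyl group and a trimethylsilyl group, the latter through Si1, and its third bond runs to the carbonyl carbon C5. C5 has the trifluoromethyl group on one side and the double bond to O7 on the other. So silicon sits on nitrogen, and the carbonyl oxygen O7 is two bonds away from N9 by way of C5.

The reaction as drawn is `C[N:9]([C:5](C(F)(F)F)=[O:7])[Si:1](C)(C)C>>C/[N:9]=[C:5](\C(F)(F)F)[O:7][Si:1](C)(C)C`.

The step drawn here, read from left to right, is a 1,3-shift of a silyl group from nitrogen to oxygen.

Read the two sides against each other. On the right, Si1 sits on O7, N9 keeps only its methyl group and C5, and the trifluoromethyl group stays on C5. Silicon has four groups on it in both drawings: three methyl groups and N9 on the left, three methyl groups and O7 on the right. The Si1-O7 bond forms and the Si1-N9 bond breaks. N9-C5 rises to a double bond and C5-O7 drops to a single bond. Nothing comes in and nothing leaves, as both sides hold the same atoms.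

What would a chemist expect from these drawings alone? The forecaster pictured silicon bridging N9 and O7 at the saddle point. It reasoned that silicon could widen its coordination, so that O7 would start to bond while N9 was still attached. The forecaster expected the silicon-oxygen bond to form ahead of the silicon-nitrogen bond breaking. The forecaster expected a single saddle on the path, with no intermediate and no shelf, which would make it one stage. The forecaster thought the trifluoromethyl group should pull electron density from the amide and weaken the attachment of nitrogen to silicon, and it reasoned that the product form should gain from this. The forecaster concluded that the reaction should be close to balanced, and that such a balance should put the transition state near the middle of the path. The forecaster argued that bending the amide out of its preferred arrangement should cost energy at the saddle. The forecaster guessed a figure for the barrier, and it thought the electron-poor trifluoroacetyl unit should not change that figure much.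

That is what the drawings offer, and now the calculation can speak. Unless something else is named, an energy here is an electronic energy at B3LYP-D3(BJ)/def2-SVP in the gas phase, and a barrier is counted from the minimum at the reactant end of the path. By bond order is meant the Wiberg bond order in the IAO basis. The things to follow along the path are two distances, Si1-O7 and Si1-N9, and their two bond orders.

What to watch is the silicon atom between oxygen and nitrogen: at 2% of the stretch of the path in which the bonds change the electronic energy at B3LYP-D3(BJ)/def2-SVP in the gas phase is 8.0 kcal/mol above the minimum at the reactant end of the path, with Si1-O7 at 2.59 Å (bond order 0.07), Si1-N9 at 1.86 Å (0.69).

Where does the transition state lie? The transition state comes at 44% of the stretch of the path in which the bonds change.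

And how do the atoms stand at that point of the path? At 44% of the stretch of the path in which the bonds change the electronic energy at B3LYP-D3(BJ)/def2-SVP in the gas phase is 20.8 kcal/mol above the minimum at the reactant end of the path, with Si1-O7 at 2.02 Å (bond order 0.39), Si1-N9 at 2.09 Å (0.42).

The climb to that saddle comes out as a barrier in electronic energy above the minimum at the reactant end of the path at B3LYP-D3(BJ)/def2-SVP in the gas phase that comes to 20.8 kcal/mol. Beside that figure stands a barrier in electronic energy above the minimum at the reactant end of the path at ωB97M-V/def2-TZVP//B3LYP-D3(BJ)/def2-SVP in the gas phase that comes to 18.9 kcal/mol. As for the height of the saddle, the blind forecast of 22.0 kcal/mol for the barrier in electronic energy above the minimum at the reactant end of the path at B3LYP-D3(BJ)/def2-SVP in the gas phase came out 1.2 kcal/mol too high, which counts as a hit. The blind forecast that the transition state would be central holds: judged by how far the bond changes have come, the transition state is central.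

What of the sequence at silicon? Si1-O7 is half changed at 41% of the stretch of the path in which the bonds change, and Si1-N9 is half changed at 48% of that stretch. The blind forecast that Si1-O7 would change before Si1-N9 along the path has the numbers leaning its way: they put Si1-O7 ahead, though not by enough on every measure for a firm call. For the shape of the profile, the forecast that the path would run in one stage holds: the path runs in one stage.

Past the saddle, the same two contacts at silicon are the ones to read: at 75% of the stretch of the path in which the bonds change the electronic energy at B3LYP-D3(BJ)/def2-SVP in the gas phase is 14.9 kcal/mol above the minimum at the reactant end of the path, with Si1-O7 at 1.82 Å (bond order 0.59), Si1-N9 at 2.42 Å (0.16).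

At 75% of that stretch the path is not yet at its end: the energy there lies 11.0 kcal/mol above the minimum at the product end of the path. The step as a whole has a reaction energy in electronic energy between the minima at the two ends of the path at B3LYP-D3(BJ)/def2-SVP in the gas phase that comes to 3.9 kcal/mol.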